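Notes to self on this step. The groups at the reacting atoms, as drawn: a methyl group and a hydroxyl group on the alcohol carbon, a methyl group on the imine nitrogen, and on the imine carbon a chain that runs through a methylene to a carbon carrying two fluorines: `C[CH2:7][OH:5].C/[N:3]=[CH:8]/CC(F)F>>C[CH:7]=[O:5].C[NH:3][CH2:8]CC(F)F`. The step drawn here, read from left to right, is an uncatalysed transfer of two hydrogens from an alcohol to an imine.

The alcohol is ethanol, with O5 bonded to C7, H5 on O5 and H7 on C7. The imine has N3 doubly bonded to C8, and C8 carries one hydrogen of its own. H7 passes from C7 to C8: H7-C7 breaks and H7-C8 forms. H5 passes from O5 to N3: O5-H5 breaks and H5-N3 forms. C7-O5 rises to a double bond, and the alcohol becomes acetaldehyde, with one hydrogen left on C7. C8-N3 drops to a single bond, and the imine becomes an amine: N3 holds the former H5 and its methyl group, and C8 is a methylene in the product chain.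

Every barrier is taken from the separated molecules; every structure stays as optimised in the gas phase; a solvent model changes the energy alone; barriers are told in electronic energy, at B3LYP-D3(BJ)/def2-SVP. This step's barrier is 18.3 kcal/mol in the gas phase and 19.8 kcal/mol in a conductor-like polarizable continuum model of acetonitrile, a shift of +1.5 kcal/mol with the change of medium. With 167 steps of this class counted, this change of medium moves the barrier by +1.3 kcal/mol in the median; +0.6 kcal/mol to +1.9 kcal/mol covers eight of ten steps; this step, itself counted, lies within that span. Should a further step of the class come up, to get the barrier in the conductor-like model of acetonitrile, add 1.3 kcal/mol to the one in the gas phase, the margin being 0.7 kcal/mol (so far does the span reach from its median); the margin takes up the spread of the shift: how near a continuum model comes to a real solvent is another matter; more than half of the median shift is margin here (0.7 kcal/mol of 1.3 kcal/mol): the direction carries to a further step, the size much less so. Carried out on this step, the rule gives 18.3 kcal/mol plus 1.3 kcal/mol, that is 19.6 kcal/mol, while the conductor-like model of acetonitrile gives 19.8 kcal/mol, and that leaves 0.2 kcal/mol, inside the margin; the barrier in the gas phase, left as it is, lies 1.5 kcal/mol from the value computed in the conductor-like model of acetonitrile. This step's gas-phase barrier is better taken from ωB97M-V/def2-TZVP, which on the same geometries gives 28.8 kcal/mol.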